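The bonds to be made in `C1CC1[N+:6](=[CH2:2])[O-:7].COC[C:5]#[C:1]C>>COC[C:5]1=[C:1](C)[O:7][N:6](C2CC2)[CH2:2]1` are C2-C5 and O7-C1. C2 is the methylene end of the nitrone and O7 is its oxygen, while C5 and C1 are the two carbons of the alkyne. C5 carries the methoxymethyl group, C1 carries the methyl group, and N6 keeps its cyclopropyl ring. C2-N6 drops to a single bond. C5-C1 is drawn triple on the left and double on the right. None of these bonds is cut outright in the drawing. The plus charge on N6 and the minus charge on O7 are gone from the product. Read round the product, C2, N6, O7, C1 and C5 make up a five-membered ring, with N6 bonded to O7.

As drawn, from left to right, this step is a 1,3-dipolar cycloaddition of a nitrone to an alkyne.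

What I want from a calculation on this step is a figure for how hard it is to get over the top, and one saddle point can carry several such figures. From where is the climb counted: from the two molecules apart, or from the complex they form? And how far does the figure move when the same structures go through other levels?

To fix the terms, the level is ωB97M-V/def2-TZVP//B3LYP-D3(BJ)/def2-SVP in the gas phase, the energies are given in electronic energy and a barrier is counted from the separated molecules, unless something else is named. For this saddle point the calculation gives a barrier of 12.0 kcal/mol at ωB97M-V/def2-TZVP//B3LYP-D3(BJ)/def2-SVP in the gas phase, in electronic energy, above the separated molecules.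

On the path itself, the reactant end is a minimum, the complex of the two partners. The same saddle point, seen from there, has a barrier of 19.0 kcal/mol at ωB97M-V/def2-TZVP//B3LYP-D3(BJ)/def2-SVP in the gas phase, in electronic energy, above the complex of the two partners. Anyone quoting the barrier of this step has to say which of the two is meant.

How far apart do the two starting points lie at the level that made the geometries? Counted from the complex of the two partners the barrier in electronic energy at B3LYP-D3(BJ)/def2-SVP in the gas phase is 9.8 kcal/mol higher than counted from the separated molecules. Keep basis-set superposition in mind: with a double-zeta basis, partners that sit close use each other's basis functions, so the complex and the saddle point both come out a few kcal/mol too low relative to the separated molecules.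

Now keep the structures as they are and change only the way the figure is worked out. On the geometries optimised at B3LYP-D3(BJ)/def2-SVP, the saddle point's and those of the minima on both sides, the barrier in electronic energy above the separated molecules in the gas phase comes to 6.8 kcal/mol at B3LYP-D3(BJ)/def2-SVP, 6.4 kcal/mol at B3LYP-D3(BJ)/6-31G(d), 8.8 kcal/mol at M06-2X/6-31G(d), 13.4 kcal/mol at M06-2X/def2-TZVP and 12.0 kcal/mol at ωB97M-V/def2-TZVP.

Set against the level that made the geometries, that row can be read one entry at a time. With the same structures, from B3LYP-D3(BJ)/def2-SVP to B3LYP-D3(BJ)/6-31G(d)//B3LYP-D3(BJ)/def2-SVP the barrier, counted from the separated molecules, moves by 0.4 kcal/mol: the two values count as about the same; both barriers are in electronic energy in the gas phase. Next, from B3LYP-D3(BJ)/def2-SVP to M06-2X/6-31G(d)//B3LYP-D3(BJ)/def2-SVP the barrier, counted from the separated molecules, rises by 2.0 kcal/mol; both barriers are in electronic energy in the gas phase. And in the third comparison, from B3LYP-D3(BJ)/def2-SVP to M06-2X/def2-TZVP//B3LYP-D3(BJ)/def2-SVP the barrier, counted from the separated molecules, rises by 6.6 kcal/mol; both barriers are in electronic energy in the gas phase.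

What remains is where the step leads: the drawn product, `COCC1=C(C)ON(C2CC2)C1`, with its ring closed. The step has a reaction energy of -43.4 kcal/mol at ωB97M-V/def2-TZVP//B3LYP-D3(BJ)/def2-SVP in the gas phase, in electronic energy, between the minima at the two ends of the path. The same path shows a reaction energy of -39.2 kcal/mol at B3LYP-D3(BJ)/def2-SVP in the gas phase, in electronic energy, between the minima at the two ends of the path.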